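The question is in which two ways `C#[N+][CH2-]` and `C=C(C)NC(C)=O` can join, and how high the barrier of each way is.

In `[CH:9]#[N+:7][CH2-:1]` the carbon C9 carries one hydrogen and is triply bonded to N7, which bears a formal positive charge. At the other side of N7 stands C1, a methylene end with a formal negative charge. In `CC(=O)N[C:8](C)=[CH2:2]` the two carbons of the double bond differ. C8 carries a methyl group and the nitrogen of an acetyl amide, and that nitrogen also bears one hydrogen. C2 is a bare methylene end.

C9 and C1 must each bond to one carbon of the double bond, so there are two pairings. On path 1, `[CH:9]#[N+:7][CH2-:1].CC(=O)N[C:8](C)=[CH2:2]>>CC(=O)N[C@@:8]1(C)[CH2:1][N:7]=[CH:9][CH2:2]1`, C9-C2 forms and C1-C8 forms. On path 2, `[CH:9]#[N+:7][CH2-:1].CC(=O)N[C:8](C)=[CH2:2]>>CC(=O)N[C@@:8]1(C)[CH:9]=[N:7][CH2:1][CH2:2]1`, C9-C8 forms and C1-C2 forms. On either path C2-C8 drops to a single bond, and N7-C9 drops from a triple to a double bond. Each product is a five-membered ring, `CC(=O)N[C@:8]1(C)[CH2:2][CH:9]=[N:7][CH2:1]1` on path 1 and `CC(=O)N[C@@:8]1(C)[CH:9]=[N:7][CH2:1][CH2:2]1` on path 2, with the methyl group and the amide nitrogen on one ring carbon. N7 stands between C1 and C9 in both rings. The difference lies in the neighbours of C8: on path 1 these are the methylene carbons C1 and C2, and on path 2 they are C9, the carbon of the carbon-nitrogen double bond, and C2.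

This leaves three open questions. How far have the new bonds come at each transition state? How high is each barrier? Where do the two transition states differ?

Charges are IAO charges and bond orders are Wiberg bond orders in the IAO basis, at B3LYP-D3(BJ)/def2-SVP. Take path 1: the two forming bonds have made 26% of their change in bond order on average at the transition state of path 1, and at the transition state of path 1, C9-C2 and C1-C8 are about equally far along. Its saddle point shows a synchronicity of 0.93 at the transition state of path 1. Now take path 2: the two forming bonds have made 26% of their change in bond order on average at the transition state of path 2. Its saddle point shows a synchronicity of 0.88 at the transition state of path 2. Set beside each other, the mean share of their change in bond order that the two forming bonds have made at the transition state of path 2, 26%, and that at the transition state of path 1, 26%, are about the same. As for the place of the saddle point along the way, the transition state is early in both paths.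

The heights come next. Energies are given in electronic energy at ωB97M-V/def2-TZVP//B3LYP-D3(BJ)/def2-SVP in the gas phase, unless something else is named, and a barrier is counted from the separated molecules. Both paths start from the same two molecules, and the barrier in electronic energy above the separated molecules at ωB97M-V/def2-TZVP//B3LYP-D3(BJ)/def2-SVP in the gas phase on path 2, 9.2 kcal/mol, and that on path 1, 9.5 kcal/mol, are about the same. Counted as a gap, the barrier in electronic energy above the separated molecules at ωB97M-V/def2-TZVP//B3LYP-D3(BJ)/def2-SVP in the gas phase of path 1 and that of path 2 lie 0.3 kcal/mol apart, which counts as about the same. Can one path be named from these two barriers? Path 2 and path 1 lie too close to name a winner.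

What differs between the two saddle points? Start with the charges on the two carbon ends that flank N7. For the carbon that carries the hydrogen, the charge on C9 at the transition state of path 1, -0.11 e, is more positive than that at the transition state of path 2, -0.17 e. For the methylene end, the charge on C1 at the transition state of path 1, -0.22 e, is more negative than that at the transition state of path 2, -0.19 e. The carbons of the double bond come next. Path 1 shows -0.32 e on C2 at the transition state of path 1 and 0.07 e on C8. Path 2 shows -0.34 e on C2 at the transition state of path 2 and 0.11 e on C8.

The two rings also stand apart as products: the reaction energy in electronic energy between the separate, relaxed molecules of the two sides at ωB97M-V/def2-TZVP//B3LYP-D3(BJ)/def2-SVP in the gas phase on path 1, -75.0 kcal/mol, is lower than that on path 2, -73.5 kcal/mol. The two barriers have a second comparison, at the method of the geometries: the barrier in electronic energy above the separated molecules at B3LYP-D3(BJ)/def2-SVP in the gas phase on path 2, 6.9 kcal/mol, and that on path 1, 7.0 kcal/mol, are about the same.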